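`C[C:7]([CH3:4])=[CH:5][N-:8][N+:10]#[C:1]c1ccc(Cl)cc1`

The para-chlorophenyl group sits on C1, at one end of the N10-C1 triple bond, and C7 carries two methyl groups, one of which has C4 as its carbon and H4 among its hydrogens. The reaction as drawn is `C[C:7]([CH3:4])=[CH:5][N-:8][N+:10]#[C:1]c1ccc(Cl)cc1>>C[C:7](=[CH2:4])/[CH:5]=[N:8]\[N:10]=[CH:1]\c1ccc(Cl)cc1`. As drawn, from left to right, this step is a [1,6] shift of hydrogen from a methyl group, cis to the dipole on the far carbon of the vinyl group, to the nitrile carbon of an N-vinyl nitrile imine, giving an azine. This shift is one of two rival steps of this nitrile imine, and this calculation does not show it to beat the other, ring closure to a 4H-pyrazole. The left side, `C[C:7]([CH3:4])=[CH:5][N-:8][N+:10]#[C:1]c1ccc(Cl)cc1`, is one open-chain molecule with two formal charges, minus on N8 and plus on N10. The right side, `[CH2:4]=[C:7](C)/[CH:5]=[N:8]\[N:10]=[CH:1]\c1ccc(Cl)cc1`, is one open-chain molecule that bears no formal charge. C4 and C1 are the two ends of a six-atom chain that runs through C7, C5, N8 and N10. On the product side, the former H4 stands on C1 through the new H4-C1 bond, and the H4-C4 bond is gone. C4 is a methylene end in the azine, and C1 bears one hydrogen beside its para-chlorophenyl group. Along the chain, C4-C7 rises to a double bond, C7-C5 drops to a single bond, and C5-N8 rises to a double bond. N10-C1, a triple bond on the left, is a double bond on the right. Both reaction energies are taken between the reactant and the product, each at its lowest located minimum, the reactant side's energy being taken off the product side's; geometries, harmonic frequencies and energies are all computed at B3LYP-D3(BJ)/def2-SVP in the gas phase; throughout this class one molecule becomes another. This step's reaction energy is -24.0 kcal/mol in electronic energy and -23.2 kcal/mol with zero-point energy: a correction of +0.8 kcal/mol. With the count of molecules unchanged no vibration is won from free motion or lost to it; each vibration holds zero-point energy even at absolute zero, and the correction comes from how stiff the vibrations are on either side. Over all 17,607 computed steps in which one molecule becomes another, whatever their class, none larger than 26 non-hydrogen atoms, 0.0 kcal/mol is the median correction, and from -0.9 kcal/mol to +1.9 kcal/mol lie four in five; where no class is known, the rule by the count of molecules adds nothing to the electronic reaction energy; keep a margin of 1.9 kcal/mol. In this class by itself 99 steps are counted: a median correction of +0.7 kcal/mol, with four in five from +0.3 kcal/mol to +1.0 kcal/mol; the step told here stands inside that range. The reaction energy with zero-point energy of a further step of this class is estimated as its electronic reaction energy plus 0.7 kcal/mol, the margin being 0.4 kcal/mol (how far that range reaches from its median: at least four in five of the counted steps stay within that margin); what the margin covers is the correction's spread, not the error of a reaction energy; this class's margin exceeds half of its median correction (0.4 kcal/mol against 0.7 kcal/mol): four in five counted steps are corrected the same way, by anything from +0.3 kcal/mol to +1.0 kcal/mol, so the class's rule gives the sign rather than the amount. This step by the count of molecules: -24.0 kcal/mol unchanged, against -23.2 kcal/mol from the calculation, a gap of 0.8 kcal/mol, inside the count's margin of 1.9 kcal/mol. With the class known, -24.0 kcal/mol plus 0.7 kcal/mol comes to -23.3 kcal/mol, which leaves 0.1 kcal/mol to the computed -23.2 kcal/mol, inside the class's margin of 0.4 kcal/mol; the nearer estimate is the class's.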